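`CC[CH:6](N)[NH:3][CH3:7]`

An ethyl group and an amino group sit on the reacting carbon C6, and a methyl group sits on the neighbouring nitrogen N3, in the step `CC[CH:6](N)[NH:3][CH3:7]>>CC[C-:6](N)[NH+:3]=[CH2:7].[H][H]`. The class of this step gathers steps that start from one molecule, drawn from two public data sets and recomputed at one level, in each of which, as here, a hydrogen-hydrogen bond forms, two carbon-hydrogen bonds break and a carbon-nitrogen single bond becomes a double bond. For the class it counts which bonds change and which of them share an atom, nothing else in the molecule; no member has more than 7 non-hydrogen atoms. The reactant `CC[CH:6](N)[NH:3][CH3:7]` is one open-chain molecule with two nitrogen atoms. C6 carries four substituents: the ethyl group, a primary amino group, the hydrogen H6 and the secondary amine nitrogen N3. N3 bears one hydrogen of its own and the methyl carbon C7, and H7 is one of the three hydrogens of that methyl group. C6 and C7 are both bonded to N3, and each of these two carbons gives up one hydrogen. The C6-H6 bond breaks and the C7-H7 bond breaks. The new H6-H7 bond forms between two atoms that are bound to different carbons in the reactant, and it makes the molecular hydrogen `[H][H]`. The other product, `[CH2:7]=[NH+:3][C-:6](N)CC`, is drawn with separated formal charges. N3 carries a formal positive charge and a double bond to C7, which now bears two hydrogens, and C6 carries a formal negative charge and a lone bond to each of the ethyl group, the amino group and N3. One level throughout, B3LYP-D3(BJ)/def2-SVP, geometries and harmonic frequencies included; 298.15 K, an ideal gas at 1 atm; in this class one molecule passes through the saddle point; each barrier is taken from the minimum at the reactant end of the path. Three terms lead from the electronic barrier to the free energy of activation: zero-point energy, thermal enthalpy, and minus the temperature times the entropy, each as a change. For this step the calculation gives 60.8 kcal/mol in electronic energy and 56.6 kcal/mol in free energy: its correction is -4.2 kcal/mol. The class is counted over 40 steps: their median correction is -5.8 kcal/mol, and four in five of them fall between -6.7 kcal/mol and -4.6 kcal/mol; the step told here lies over that range. With 5.8 kcal/mol taken off, the electronic barrier met the barrier in free energy within 1.2 kcal/mol in at least four of five counted steps; the same serves for a further step of the class. Here: 60.8 kcal/mol less 5.8 kcal/mol leaves 55.0 kcal/mol, against 56.6 kcal/mol computed: 1.6 kcal/mol apart, outside the margin.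

How often such an estimate holds was counted on some computed cases of the class; for further cases it may hold less often.

This step's electronic barrier is better taken from ωB97M-V/def2-TZVP, which on the same geometries gives 69.3 kcal/mol.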